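`CC(C)(C)[C:1]([S:9][CH2:8][CH:2]=[CH2:5])=[CH2:7]>>CC(C)(C)[C:1](=[S:9])[CH2:7][CH2:5][CH:2]=[CH2:8]`

`Clc1cccc([C:1]([S:9][CH2:8][CH:2]=[CH2:5])=[CH2:7])c1>>Clc1cccc([C:1](=[S:9])[CH2:7][CH2:5][CH:2]=[CH2:8])c1`

Taken from left to right as drawn, each of the two reactions is a Claisen-type [3,3]-sigmatropic rearrangement of an allyl vinyl or allyl aryl ether, sulfide or amine.

The single change between the two structures is the group on C1: a tert-butyl group in the tert-butyl member, a 3-chlorophenyl group in the 3-chlorophenyl member. On the left-hand side of each reaction stands a vinyl allyl sulfide, in which S9 joins C1, the carbon of a vinyl unit ending in C7, to C8, the carbon of an allyl unit ending in C5. On the right-hand side stands a thioketone, whose thiocarbonyl carbon C1 bears a chain of C7, C5, C2 and C8 ending in a terminal alkene. In both members, the right-hand side has a C7-C5 bond that the left-hand side lacks, and the S9-C8 bond is gone. C1-S9 rises to a double bond, C7-C1 drops to a single bond, C8-C2 rises to a double bond, and C2-C5 drops to a single bond. On both sides the changed group sits on C1, an atom whose bonds change, next to S9 and C7. In the 3-chlorophenyl member, the chlorine stands further off, on the ring carbon meta to the one bonded to C1.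

The same structures, those optimised at B3LYP-D3(BJ)/def2-SVP, are used at both levels; either member's reaction energy is a difference between the reactant and the product, each at its lowest located minimum: right-hand side less left-hand side; a difference of 1.0 kcal/mol or less is too close to call; above that, the lower reaction energy is the more negative or less positive one; gas phase and electronic energy are common to the four reaction energies. The reaction energies at B3LYP/def2-SVP are -5.7 kcal/mol (the tert-butyl member) and -6.0 kcal/mol (the 3-chlorophenyl member), 0.3 kcal/mol from each other: no lower member is named. At B3LYP-D3(BJ)/def2-SVP, -6.1 kcal/mol is computed as the reaction energy of the tert-butyl member, -4.7 kcal/mol as that of the 3-chlorophenyl member; the difference comes to 1.4 kcal/mol, and the lower value belongs to the tert-butyl member. The difference, the 3-chlorophenyl member's reaction energy less the tert-butyl member's, is itself a reaction energy: that of a formal exchange, the 3-chlorophenyl member's reaction run forwards and the tert-butyl member's run backwards. Between B3LYP/def2-SVP and B3LYP-D3(BJ)/def2-SVP the shifts in reaction energy are -0.4 kcal/mol for the tert-butyl member, +1.3 kcal/mol for the 3-chlorophenyl member; that takes the difference from -0.3 kcal/mol to +1.4 kcal/mol: a change of 1.7 kcal/mol. In this class, where 1,479 pairs of 1,517 reactions are counted, signs aside, the median is 1.5 kcal/mol for a reaction energy's shift and 0.7 kcal/mol for a difference's change, and 1.5 kcal/mol bounds the change in eight pairs out of ten; 1,088 pairs can be ranked at B3LYP/def2-SVP, and at B3LYP-D3(BJ)/def2-SVP the ranking is unchanged in 931, reversed in 5 and lost, as too close, in 152; this pair is one of the pairs counted for the class. On a further pair from this class, the difference at B3LYP-D3(BJ)/def2-SVP can be put equal to the one at B3LYP/def2-SVP, a rule that is off by 1.5 kcal/mol or less eight times out of ten; of the 1,088 ranked pairs the ranking survives in 931; single reaction energies are shifted at least twice as much, 1.5 kcal/mol against 0.7 kcal/mol in the median; the counts compare one setting with the other and give no verdict on either level. Carried over unchanged, this pair's difference would be off by 1.7 kcal/mol, outside the 1.5 kcal/mol allowed; no ranking can be given at B3LYP/def2-SVP; at B3LYP-D3(BJ)/def2-SVP the tert-butyl member is the lower.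

How often such an estimate holds was counted on some computed cases of the class; for further cases it may hold less often.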